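`C1CC(/[C:3]([CH3:9])=[CH:2]/[CH:8]=[O:6])C1`

H9-O6 has to be made and H9-C9 has to be broken in `C1CC(/[C:3]([CH3:9])=[CH:2]/[CH:8]=[O:6])C1>>C1CC([C:3](=[CH2:9])/[CH:2]=[CH:8]\[OH:6])C1`. Check the drawing atom by atom. H9 starts on C9, the methyl carbon attached to C3, and C9 carries three hydrogens in all. O6 is the carbonyl oxygen on C8, C8 is joined to C2, and C2 is double bonded to C3. So C9, C3, C2, C8 and O6 make an unbroken chain of five atoms, and H9 has to pass from one end of that chain to the other. On the right of the arrow O6 carries the former H9 and is singly bonded to C8, and C9 is a methylene end doubly bonded to C3. C2 and C8 each keep their one hydrogen. C3 is bonded to the ring, to C9 and to C2 on both sides of the arrow. The ring of four carbons on C3 is drawn alike on both sides too. The chain pays for the move of H9 in its own bonds: C9-C3 rises to a double bond, C3-C2 drops to a single bond, C2-C8 rises to a double bond and C8-O6 drops to a single bond.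

As drawn, from left to right, this step is a [1,5] sigmatropic shift of hydrogen from a methyl group, cis to the carbonyl group, to the oxygen of an enone or enal, giving a dienol.

Take on trust only what that drawing shows, which is who is bonded to whom. Distances and energies have to come from the calculation. For these, unless something else is named, an energy here is an electronic energy at B3LYP-D3(BJ)/def2-SVP in the gas phase, and a barrier is counted from the minimum at the reactant end of the path. Likewise, by bond order is meant the Wiberg bond order in the IAO basis.

How far does H9 stand from O6, and how far from C9? At 6% of the stretch of the path in which the bonds change the electronic energy at B3LYP-D3(BJ)/def2-SVP in the gas phase is 9.6 kcal/mol above the minimum at the reactant end of the path, with H9-O6 at 1.81 Å (bond order 0.05), H9-C9 at 1.10 Å (0.87). Keep the eye on H9, C9 and O6. Where does the transition state lie? The transition state lies at 44% of the stretch of the path in which the bonds change. And by bond order, how far have the two bonds come there? The two forming and breaking bonds have made 54% of their change in bond order at the transition state, on average: by that measure (under 40% early, over 60% late) it is central; where it lies on the way, in per cent of the stretch, is another measure. How high does that point stand? The climb comes to a barrier of 27.4 kcal/mol in electronic energy above the minimum at the reactant end of the path at B3LYP-D3(BJ)/def2-SVP in the gas phase. Beside it stands a barrier of 29.8 kcal/mol in electronic energy above the minimum at the reactant end of the path at ωB97M-V/def2-TZVP//B3LYP-D3(BJ)/def2-SVP in the gas phase. Along the path the bonds change in one stage.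

Now turn to H9-O6 and H9-C9 on the far side of the saddle point. What is left of H9-C9, and what has H9-O6 become? At 74% of the stretch of the path in which the bonds change the electronic energy at B3LYP-D3(BJ)/def2-SVP in the gas phase is 18.5 kcal/mol above the minimum at the reactant end of the path, with H9-O6 at 0.99 Å (bond order 0.73), H9-C9 at 1.75 Å (0.11). The point at 74% of that stretch is not the path's end: its energy stands 8.1 kcal/mol above the minimum at the product end of the path. Last comes a reaction energy in electronic energy between the minima at the two ends of the path at B3LYP-D3(BJ)/def2-SVP in the gas phase that comes to 10.4 kcal/mol.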